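The drawing, `CN1[CH2:4][CH:6]=[C:3](c2cccnc2)[CH2:7]1>>Cn1[cH:4][cH:6][c:3](-c2cccnc2)[cH:7]1.[H][H]`, puts a methyl group on the ring nitrogen, and that nitrogen is bonded directly to both C4 and C7. A pyridine ring sits on C3, attached through the carbon one atom away from the pyridine nitrogen, and C3 is bonded to C6 on one side and to C7 on the other. As drawn, from left to right, this step is a loss of dihydrogen from a five-membered ring (a 1,4-elimination across the ring).

The reactant is a five-membered ring of four carbons and one nitrogen, with one carbon-carbon double bond in it. That double bond is C6-C3, so it lies between the two methylene carbons of the ring, C4 and C7. C4 and C7 each carry two hydrogens. C6 carries one hydrogen, and C3 carries the pyridine ring in place of a hydrogen. None of the atoms of the pyridine ring carries a label, and none of its bonds is on the list of bonds that change.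

Two bonds break: H4-C4 on one methylene carbon and C7-H7 on the other. The two hydrogens released from C4 and C7 are joined in the new H4-H7 bond, which gives free dihydrogen as the second product. The ring keeps all five of its atoms, and the methyl group stays on the nitrogen. The product `Cn1[cH:4][cH:6][c:3](-c2cccnc2)[cH:7]1` is a pyrrole in which C4-C6 rises to a double bond, C3-C7 rises to a double bond and C6-C3 drops to a single bond. C4 and C7 now each bear one hydrogen.

Electronic energies in the gas phase, barriers from the reactant at its lowest located minimum; both levels on geometries from B3LYP-D3(BJ)/def2-SVP. The barrier of this step: 47.2 kcal/mol at B3LYP/def2-SVP; 45.8 kcal/mol at B3LYP-D3(BJ)/def2-SVP; the move, -1.4 kcal/mol. For that change the class's median is -1.5 kcal/mol over 149 steps computed alike; eight of ten lie between -2.1 kcal/mol and -0.9 kcal/mol; this step lies inside that span. Add the class's median to a barrier at B3LYP/def2-SVP: in eight of ten or more of these steps the sum lay within 0.6 kcal/mol of the barrier at B3LYP-D3(BJ)/def2-SVP; on a next step of the class allow for as much. For this step too the sum came within the allowance: 45.7 kcal/mol, 0.1 kcal/mol from its barrier at B3LYP-D3(BJ)/def2-SVP.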